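What could the forecaster see, and what was hidden from it? It saw the drawn reactant `[H]/[N:4]=[N:3]/C(=C)[C:1](N)([OH:9])[CH:8]=C`, the drawn product `C=C([N:3]([NH2:4])[CH:8]=C)[C:1](N)=[O:9]`, and the bonds that change. It saw no length, no bond order and no energy.

What do the structures themselves say? In the reactant, C1 bears an amino group, the hydroxyl group made of O9 and H9, and the vinyl carbon C8. N3 and N4 are joined by a double bond. In the product, C8 is bonded to N3, and the former H9 is bonded to N4. N4-H9 forms and N3-C8 forms, while O9-H9 breaks and C1-C8 breaks. C1-O9 rises to a double bond, and N3-N4 drops to a single bond. The six reacting atoms make a ring at the transition state.

How did the forecaster arrive at its barrier? The forecaster reasoned that the amino lone pair on C1 would ease the loosening of the bond to the vinyl carbon. It thought that the pi system of the vinyl group could interact with both carbon and nitrogen during the transfer, and it expected this to cost less than the shift of a saturated alkyl group would. The forecaster argued that a strong carbon-carbon bond would have to stretch considerably before the new carbon-nitrogen bond could compensate. The barrier it named should be read as the balance of these considerations.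

How did it picture the transition state? The forecaster expected a heavy group and a proton to move around the ring in a synchronous manner. The forecaster concluded that the transition state would be central. It expected the two bonds to the vinyl carbon to be stretched to roughly alike lengths.

Bond orders (Wiberg, IAO basis) and IAO charges are ours, at B3LYP-D3(BJ)/def2-SVP on the geometries of the RGD1 data set. The saddle point and the energies are that set's own: electronic energies at B3LYP-D3/TZVP in the gas phase, each side as the set optimised it. The set assigned the saddle point to this reaction with a trained classifier, and it reports no path followed from it at a DFT level.

What does the saddle point look like? The calculation gives 1.38 Å for N4-H9 and 2.38 Å for N3-C8 and 1.13 Å for O9-H9 and 2.45 Å for C1-C8 at the transition state. In bond orders, the bond order of O9-H9 at the transition state, 0.49, is larger than that of C1-C8, 0.18, and the bond order of N3-C8 at the transition state, 0.21, is smaller than that of N4-H9, 0.39.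

How far has each bond come? On the two bonds to the vinyl carbon, C1-C8 has made 82% of its change in bond order at the transition state, and N3-C8 has made 18% of its change in bond order. On the two bonds to the proton, O9-H9 and N4-H9 are about equally far along at the transition state. Over the whole ring, on average the four forming and breaking bonds stand at 44% of their change in bond order at the transition state, and the calculation gives a synchronicity of 0.71 at the transition state. The step is less synchronous than the forecaster expected, with the breaking of C1-C8 well ahead of the forming of N3-C8.

How high is the saddle point? The calculation gives a 58.6 kcal/mol barrier above the reactant. For the two sides it gives a reaction energy that comes to -25.2 kcal/mol. The way back has a reverse barrier of 83.8 kcal/mol above the product.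

What became of each item? On the position of the saddle point, the blind forecast that the transition state would be central holds: the saddle point is central. On the forming bond to nitrogen, the blind forecast of 2.00 Å for N3-C8 at the transition state came out 0.38 Å too short. On the breaking bond at C1, the forecast of 2.10 Å for C1-C8 came out 0.35 Å too short. On the height, the blind forecast of 35.0 kcal/mol for the barrier came out 23.6 kcal/mol too low.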